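`C/[CH:8]=[CH:1]\O.N[CH:7]=[O:2]`

A hydroxyl group sits on C1 and a methyl group on C8 of the carbon-carbon double bond in the one molecule, and an amino group sits on C7 of the carbon-oxygen double bond in the other; the reaction as drawn is `C/[CH:8]=[CH:1]\O.N[CH:7]=[O:2]>>C[C@@H:8]1[C@H:7](N)[O:2][C@@H:1]1O`. In this step, as in every member of its class, a carbon-carbon bond forms, a carbon-oxygen bond forms, a carbon-carbon double bond becomes a single bond and a carbon-oxygen double bond becomes a single bond; the members are steps that start from two molecules, all from a public data set and recomputed here. In the steps of one class the same bonds change and the same ones share an atom; the members have at most 10 non-hydrogen atoms.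

The molecule with the carbon-carbon double bond is an enol, drawn with its methyl group and its hydroxyl group cis across that bond, and C1 and C8 each carry one hydrogen as well. The other molecule is formamide: C7 bears the amino group and one hydrogen, and O2 is the carbonyl oxygen, bonded to C7 alone. The reacting atoms pair up across the two molecules. C8, the methyl-bearing end of the enol, meets the carbonyl carbon, and the new bond C8-C7 forms. C1, the hydroxyl-bearing end, meets the carbonyl oxygen, and the new bond C1-O2 forms. C1-C8 drops to a single bond. C7-O2 drops to a single bond. The product is an oxetane, a ring of four atoms running C1, O2, C7, C8. In it C1 carries two oxygens, its hydroxyl group and O2; C7 carries O2 and the amino group; C8 carries the methyl group and is bonded to both C1 and C7. C1, C7 and C8 are stereocentres, each drawn with a set configuration.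

One level throughout, B3LYP-D3(BJ)/def2-SVP, geometries and harmonic frequencies included; 298.15 K, ideal gases at 1 atm each; in this class two molecules meet at the saddle point; each barrier is taken from the separated molecules. A Gibbs free energy of activation adds to the electronic barrier the changes in zero-point energy, thermal enthalpy and, times minus the temperature, entropy. A correction of +14.2 kcal/mol leads from this step's barrier of 46.6 kcal/mol in electronic energy to 60.8 kcal/mol in free energy. At the saddle point the two partners travel and tumble as one body; the free motion that is lost shows in the entropy term, +13.8 kcal/mol by itself. Counted over 181 of the class's steps, the correction has a median of +13.7 kcal/mol; the middle four fifths reach from +12.1 kcal/mol to +15.3 kcal/mol; the step told here lies inside that range. On a further step of the class add 13.7 kcal/mol to the electronic barrier and keep a margin of 1.6 kcal/mol: that held in at least four of five counted steps. Applied here the rule yields 60.3 kcal/mol, the calculation 60.8 kcal/mol; that leaves 0.5 kcal/mol, which is inside the margin.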